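`[N-:1]=[N+:4]=[O:7].C[C:8](C)=[CH:3]Oc1ccccc1>>C[C:8]1(C)[O:7][N:4]=[N:1][C@@H:3]1Oc1ccccc1`

`[N-:1]=[N+:4]=[O:7].CCOC(=O)[CH:3]=[C:8](C)C>>CCOC(=O)[C@H:3]1[N:1]=[N:4][O:7][C:8]1(C)C`

One class holds both reactions shown: taken from left to right as drawn, either one is a 1,3-dipolar cycloaddition of nitrous oxide to an alkene.

One swap separates the two alkenes: the phenoxy member has a phenoxy group on C3, and the ethoxycarbonyl member has an ethoxycarbonyl group there. Left-hand side, each member: two molecules, nitrous oxide with its chain N1, N4, O7, and an alkene with a C8-C3 double bond, C8 bearing two methyl groups and C3 one hydrogen plus the varied group. Right-hand side, each member: one molecule, a ring of five atoms running C3, N1, N4, O7, C8 and back to C3. New on the right, for both members: O7-C8 and N1-C3, each a new bond. C8-C3 drops to a single bond, and O7-N4 drops to a single bond. No pair of bonded atoms ends up apart. The formal charges on N1 and N4 are gone. The varied group stands directly on C3 on each side: on the left on an atom of the double bond, on the right on a ring atom joined to N1 and C8. In the phenoxy member its oxygen is the atom bound to C3; in the ethoxycarbonyl member its carbonyl carbon is.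

Structures are not part of the comparison: reactants and products are those of B3LYP-D3(BJ)/def2-SVP, and so are the harmonic frequencies; either member's reaction energy is a difference between the separate, relaxed molecules of the two sides: right-hand side less left-hand side; reaction energies are ranked with their signs, the more negative being the lower, and not ranked at 1.0 kcal/mol or less apart; the four reaction energies are computed at B3LYP-D3(BJ)/def2-SVP for the gas phase; the conditions behind a free energy are an ideal gas at 1 atm for each molecule, and 298.15 K; where two molecules become one, the free motion of two is traded for vibration in one, and the entropy so lost puts the reaction energy in free energy above the electronic one.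

In electronic energy, -8.0 kcal/mol is computed as the reaction energy of the phenoxy member, -3.1 kcal/mol as that of the ethoxycarbonyl member, so that the phenoxy member lies 4.9 kcal/mol lower.

The phenoxy member has a reaction energy of 7.0 kcal/mol in free energy, the ethoxycarbonyl member one of 11.6 kcal/mol: the phenoxy member is lower in reaction energy by 4.6 kcal/mol.

The ethoxycarbonyl member's reaction energy less the phenoxy member's equals the energy of an exchange on paper, in which the ethoxycarbonyl member's reaction runs forwards and the phenoxy member's backwards.

The phenoxy member's reaction energy shifts by +15.0 kcal/mol between electronic energy and free energy; the ethoxycarbonyl member's shifts by +14.7 kcal/mol; the difference between the two changes by 0.3 kcal/mol, from +4.9 kcal/mol to +4.6 kcal/mol.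

Within the class (242 counted pairs from 211 reactions), a pair's difference changes by a median of 0.4 kcal/mol, against 14.5 kcal/mol for a reaction energy alone, both as sizes; in eight pairs out of ten the change is 0.9 kcal/mol or less; 177 pairs can be ranked in electronic energy, and in free energy the ranking is unchanged in 162, reversed in none and lost, as too close, in 15; the pairs counted for the class include this pair.

Given a further pair from this class, the difference in electronic energy is kept as the estimate in free energy, with 0.9 kcal/mol either way covering eight cases out of ten; in 162 of the 177 ranked pairs the lower member stays the same; single reaction energies are shifted at least twice as much, 14.5 kcal/mol against 0.4 kcal/mol in the median; the accuracy of the harmonic treatment is not what these counts test.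

This pair: a change of 0.3 kcal/mol in the difference, within the 0.9 kcal/mol that covers eight pairs in ten; and the phenoxy member keeps the lower reaction energy from electronic energy to free energy.

How often such an estimate holds was counted on some computed cases of the class; for further cases it may hold less often.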